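Two bonds form and two break in `[CH3:1][OH:3].c1coc([C:5](C2CC2)=[O:6])c1>>[CH2:1]=[O:3].c1coc([C@H:5](C2CC2)[OH:6])c1`: H1-C5 and H3-O6 form, H1-C1 and O3-H3 break.

As drawn, from left to right, this step is an uncatalysed transfer of two hydrogens from an alcohol to a carbonyl group.

What is the alcohol? It is methanol, `[CH3:1][OH:3]`, the plainest molecule of its kind. C1 carries three hydrogens, H1 among them, and is joined to O3, which carries H3. The molecule has no second carbon atom, and C1 bears no substituent beyond these hydrogens and O3.

What receives the hydrogens? The partner is a ketone, `[O:6]=[C:5](c1ccco1)C1CC1`. Its carbonyl carbon C5 is double-bonded to O6, and neither atom carries a hydrogen. C5 bears two rings. One is a five-membered furan ring, joined through the carbon next to the ring oxygen. The other is a three-membered cyclopropyl ring, joined directly through one of its carbons.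

Which hydrogen goes where? H1 leaves carbon for carbon, passing from C1 to C5. H3 leaves oxygen for oxygen, passing from O3 to O6. Both transfers belong to this one step, and the drawn equation holds only these two molecules on the left.

What becomes of the two carbon-oxygen bonds? C1-O3 rises to a double bond, and C5-O6 drops to a single bond. No bond of the furan ring or the cyclopropyl ring changes.

What comes out? One product is formaldehyde, `[CH2:1]=[O:3]`, in which O3 has no hydrogen left. The other is a secondary alcohol, `[OH:6][C@H:5](c1ccco1)C1CC1`. Its C5 is now a stereocentre, drawn with one configuration, and bears the former H1 and a hydroxyl group beside its two rings.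

The geometries come from B3LYP-D3(BJ)/def2-SVP; the barriers, electronic energies in the gas phase, count from the separated molecules. At B3LYP-D3(BJ)/def2-SVP this step's barrier is 26.4 kcal/mol, at B3LYP-D3(BJ)/def2-TZVP 31.9 kcal/mol: a move by +5.5 kcal/mol. Over 75 steps of the class, computed alike, that change has a median of +5.4 kcal/mol; its middle eight tenths run from +4.5 kcal/mol to +6.1 kcal/mol: this step lies inside that span. The barrier at B3LYP-D3(BJ)/def2-SVP with the class's median added came within 0.9 kcal/mol of the barrier at B3LYP-D3(BJ)/def2-TZVP in eight of ten or more of these steps: allow for as much on a next step of the class. For this step the sum is 31.8 kcal/mol and the barrier at B3LYP-D3(BJ)/def2-TZVP 31.9 kcal/mol: 0.1 kcal/mol apart, within the allowance; taken as it is, the barrier at B3LYP-D3(BJ)/def2-SVP misses that at B3LYP-D3(BJ)/def2-TZVP by 5.5 kcal/mol; this step is itself among the 75 steps counted.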